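Which groups sit on the atoms that react? The drawing answers that: `O=c1o[cH:2][cH:3][cH:5][cH:7]1.C1CC1[CH:8]=[CH2:6]>>O=C1O[C@H:2]2[CH:3]=[CH:5][C@@H:7]1[CH2:6][C@H:8]2C1CC1`. In the pyrone ring, C2 carries the ring oxygen and C7 stands next to the carbonyl carbon, with C3 and C5 lying between them. On the alkene, C8 bears the cyclopropyl group and C6 is the methylene end. C7-C6 and C2-C8 are the new bonds, C6-C8, C2-C3 and C5-C7 drop to single bonds, and C5-C3 rises to a double bond.

As drawn, from left to right, this step is a Diels-Alder reaction of a 2-pyrone with an alkene.

What should such a step cost? The forecaster reasoned that the ring would have to give up its delocalization through the oxygen and the carbonyl. It also judged the alkene partner to be essentially unactivated. Such a diene and such a partner should need a barrier above that of a simple open-chain diene. The forecaster reasoned that turning two pi bonds into two sigma bonds would release energy. It expected the lost ring stabilization and the new bridged framework to pay part of that back. The step should still run downhill, by less than the bond change alone would give.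

A number needs its terms named first: energies are given in electronic energy at ωB97M-V/def2-TZVP//B3LYP-D3(BJ)/def2-SVP in the gas phase, unless something else is named, and a barrier is counted from the separated molecules. How high is the saddle point on that count? The calculation gives a barrier of 21.5 kcal/mol in electronic energy above the separated molecules at ωB97M-V/def2-TZVP//B3LYP-D3(BJ)/def2-SVP in the gas phase. On the height of the climb: the blind forecast of 27.0 kcal/mol for the barrier in electronic energy above the separated molecules at ωB97M-V/def2-TZVP//B3LYP-D3(BJ)/def2-SVP in the gas phase was 5.5 kcal/mol too high.

But is bare electronic energy the quantity to ask about? Zero-point energy brings a barrier of 23.1 kcal/mol in electronic energy with zero-point energy above the separated molecules at ωB97M-V/def2-TZVP//B3LYP-D3(BJ)/def2-SVP in the gas phase. Enthalpy stands at a barrier of 22.3 kcal/mol in enthalpy above the separated molecules at ωB97M-V/def2-TZVP//B3LYP-D3(BJ)/def2-SVP in the gas phase. The harmonic free energy comes to a barrier of 36.3 kcal/mol in free energy (harmonic, 1 atm) above the separated molecules at ωB97M-V/def2-TZVP//B3LYP-D3(BJ)/def2-SVP in the gas phase. Low modes handled after Grimme yield a barrier of 36.8 kcal/mol in free energy (low modes after Grimme, 1 atm) above the separated molecules at ωB97M-V/def2-TZVP//B3LYP-D3(BJ)/def2-SVP in the gas phase.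

Which reference state do those free energies assume? A free energy for dissolved molecules refers to a standard state, the fixed concentration at which each species is taken to be present. With that choice, the harmonic treatment has a barrier of 34.4 kcal/mol in free energy (harmonic, 1 M) above the separated molecules at ωB97M-V/def2-TZVP//B3LYP-D3(BJ)/def2-SVP in the gas phase. Grimme's treatment of the low modes arrives at a barrier of 34.9 kcal/mol in free energy (low modes after Grimme, 1 M) above the separated molecules at ωB97M-V/def2-TZVP//B3LYP-D3(BJ)/def2-SVP in the gas phase.

And must the count begin from separated molecules? The two partners can also form a complex, and this minimum offers a zero of its own. From there the saddle point lies at a barrier of 26.4 kcal/mol in electronic energy above the complex of the two partners at ωB97M-V/def2-TZVP//B3LYP-D3(BJ)/def2-SVP in the gas phase. The same zero, in free energy, supplies a barrier of 29.2 kcal/mol in free energy (low modes after Grimme, 1 M) above the complex of the two partners at ωB97M-V/def2-TZVP//B3LYP-D3(BJ)/def2-SVP in the gas phase.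

Where does the step lead? The path ends with a reaction energy of -25.6 kcal/mol in electronic energy between the minima at the two ends of the path at ωB97M-V/def2-TZVP//B3LYP-D3(BJ)/def2-SVP in the gas phase. The separate molecules show a reaction energy of -30.5 kcal/mol in electronic energy between the separate, relaxed molecules of the two sides at ωB97M-V/def2-TZVP//B3LYP-D3(BJ)/def2-SVP in the gas phase. The blind forecast of -18.0 kcal/mol for the reaction energy in electronic energy between the separate, relaxed molecules of the two sides at ωB97M-V/def2-TZVP//B3LYP-D3(BJ)/def2-SVP in the gas phase was 12.5 kcal/mol too high.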